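The drawing comes first: `C[N+:7](=[CH2:1])[N-:4]C(=O)C(F)(F)F.C/[CH:5]=[CH:8]\C=O>>C[N:7]1[CH2:1][C@@H:5](C)[C@@H:8](C=O)[N:4]1C(=O)C(F)(F)F`. On seeing these structures, the forecaster reasoned that the trifluoroacetyl group would drain charge from N4. I set that aside for a moment and name what is there.

As drawn, from left to right, this step is a 1,3-dipolar cycloaddition of an azomethine imine to an alkene. Partner A is `[CH2:1]=[N+:7](C)[N-:4]C(=O)C(F)(F)F`, which bears C1, N4 and N7, and partner B is `C/[CH:5]=[CH:8]\C=O`, which bears C5 and C8.

Atoms now. C1 is the methylene carbon of partner A, and it is double-bonded to N7. N7 carries a methyl group and the formal positive charge. N4 carries the formal negative charge and the trifluoroacetyl group. On partner B, C5 carries a methyl group and C8 carries the formyl group. The two groups are drawn cis across the double bond. Two bonds must form: C1-C5 and N4-C8. C1-N7 drops to a single bond. C5-C8 drops to a single bond. The product is a five-membered ring.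

Back to the forecaster. It mistakenly reasoned that C1 would then be the nucleophilic end of the dipole, though in an azomethine imine that end is the terminal nitrogen, here N4. It reasoned that the aldehyde would make C5 the electrophilic end of the alkene. The forecaster concluded that C1-C5 should be noticeably shorter than N4-C8 at the transition state. For the barrier, the forecaster judged both partners to be activated. It reasoned that the dipole would owe this to the acyl group and the alkene to the aldehyde. It also expected the cis methyl and formyl groups to compress things and push the barrier up. The forecaster pictured the forming bonds as still long at the transition state. It thought the ring would be unclosed and the pi systems clearly engaged. It concluded that the transition state should be central.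

I leave the forecast there and turn to the calculation. I want the geometry of the saddle point before anything else. Distances, then bond orders, then energies. In the calculation the transition state is endo, with the formyl group s-cis to the reacting C5-C8 double bond.

One forming bond is C1-C5 measuring 1.99 Å at the transition state. The forecast of 2.15 Å for C1-C5 was 0.16 Å too long. The other forming bond is N4-C8 measuring 2.51 Å. The forecast of 2.45 Å for N4-C8 was 0.06 Å too short, which counts as a hit. Then I look at the closed ring, with C1-C5 measuring 1.56 Å at the product end of the path and N4-C8 measuring 1.47 Å.

How far have the bonds come? The bond orders are of Wiberg's kind, in the IAO basis and the charges are IAO charges, at B3LYP-D3(BJ)/def2-SVP. The new bonds show a C1-C5 bond order of 0.50 at the transition state and an N4-C8 bond order of 0.17. The two bonds drawn double in the partners show a C1-N7 bond order of 1.29 and a C5-C8 bond order of 1.40. I put the new bonds on a scale from start to finish. C1-C5 has made 52% of its change in bond order, and N4-C8 has made 18% of its change in bond order. The two forming bonds have made 35% of their change in bond order on average. The blind forecast that the transition state would be central does not hold: the transition state is early. The path runs in one stage, and along the path C1-C5 changes before N4-C8.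

Now the energies. Unless something else is named, barriers are counted from the complex of the two partners and given in enthalpy, in the gas phase, at PBE0-D3(BJ)/def2-TZVP//B3LYP-D3(BJ)/def2-SVP. I take the overall balance of the step and commit to it: the calculation has a reaction energy of -27.1 kcal/mol at PBE0-D3(BJ)/def2-TZVP//B3LYP-D3(BJ)/def2-SVP in the gas phase, in enthalpy, between the minima at the two ends of the path.

Which pair of frontier orbitals sits closer? The gap from the HOMO of partner B to the LUMO of partner A at B3LYP-D3(BJ)/def2-SVP, 4.7 eV, is smaller than the gap from the HOMO of partner A to the LUMO of partner B at B3LYP-D3(BJ)/def2-SVP, 5.1 eV.

What does bending into the saddle-point shape cost the partners? The electronic distortion energy of partner A at B3LYP-D3(BJ)/def2-SVP in the gas phase, 16.6 kcal/mol, is larger than that of partner B, 11.2 kcal/mol. And what do they get back once they meet? The two partners show an electronic interaction energy of -26.1 kcal/mol between the two distorted partners at the transition state at B3LYP-D3(BJ)/def2-SVP in the gas phase.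

Now the number I have been working toward. The climb comes out as a 13.0 kcal/mol barrier at PBE0-D3(BJ)/def2-TZVP//B3LYP-D3(BJ)/def2-SVP in the gas phase, in enthalpy, above the complex of the two partners. The blind forecast of 14.0 kcal/mol for the barrier in enthalpy above the complex of the two partners at PBE0-D3(BJ)/def2-TZVP//B3LYP-D3(BJ)/def2-SVP in the gas phase was 1.0 kcal/mol too high, which counts as a hit.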